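`CO/[C:2](N)=[CH:6]\[NH2:7]`

Question: how high is the barrier for moving H6 from C6 to C2 in `CO/C(N)=C\N`, and what does the transition state look like?

The forecaster could see the two drawn structures, the list of bonds that change, the level and the medium. It could see none of the energies, lengths or bond orders of the calculation. The labelled reaction is `CO/[C:2](N)=[CH:6]\[NH2:7]>>CO[CH:2](N)[C-:6]=[NH2+:7]`. In the reactant C2 and C6 share a double bond. C2 bears a methoxy group and an amino group, and C6 bears H6 and the amino nitrogen N7. In the step C6-H6 breaks and C2-H6 forms. C2 ends with four single bonds. C6 is drawn with a negative formal charge and a double bond to N7, which carries the positive formal charge. C2, C6 and H6 are the three reacting atoms, so the transition state holds a ring of three atoms.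

The forecaster reasoned that a product with separated charges, without a surrounding medium to help it, should lie high above the neutral reactant. It reasoned that a hydrogen moving between neighbouring carbons would have to pass a bridging position where it is properly bonded to neither carbon. The forecaster thought that the pi bond would be disturbed at the same moment. It reasoned that the amino group on C6 could help with the growing negative charge there, but that the methoxy and amino groups would make C2 a poor place for the hydrogen to land. From this the forecaster expected a very costly climb. Because it judged the step so costly in energy, the forecaster expected a transition state that looks like the product. The hydrogen should then be closer to its new carbon than to its old one, with both partial bonds stretched.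

Now the geometry of the saddle point. The bond to be broken starts with C6-H6 at 1.09 Å at the reactant end of the path, and the new bond ends with C2-H6 at 1.11 Å at the product end of the path. Between these ends, the calculation gives a bridging hydrogen: C2-H6 at the transition state, 1.38 Å, is longer than C6-H6, 1.33 Å.

To judge how far the bonds have changed, one convention is needed: by bond order is meant the Wiberg bond order in the IAO basis, by charge the IAO charge, at B3LYP-D3(BJ)/def2-SVP. The calculation gives a bond order of 0.42 for C2-H6 at the transition state and a bond order of 0.46 for C6-H6. In terms of progress, C2-H6 has made 46% of its change in bond order, and C6-H6 has made 52% of its change in bond order. For the pair, the two forming and breaking bonds have made 49% of their change in bond order on average. The two heavy-atom bonds of the carbon and nitrogen frame show a bond order of 1.29 for N7-C6 and a bond order of 1.32 for C2-C6. The calculation also gives a synchronicity of 0.94 at the transition state, and along the path the bonds change in one stage.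

The charges tell where the electrons go. The calculation puts a charge of -0.13 e on C6 at the reactant end of the path and a charge of -0.29 e on C6 at the transition state. The migrating hydrogen carries a charge of 0.13 e on H6 at the reactant end of the path and a charge of 0.17 e on H6 at the transition state.

Then the energies, with this convention: energies are given in electronic energy at ωB97M-V/def2-TZVP//B3LYP-D3(BJ)/def2-SVP in the gas phase, unless something else is named, and a barrier is counted from the minimum at the reactant end of the path. According to the calculation, the same saddle point gives a barrier in electronic energy above the minimum at the reactant end of the path in the gas phase of 56.3 kcal/mol at B3LYP-D3(BJ)/def2-SVP, 56.0 kcal/mol at M06-2X/def2-TZVP and 54.5 kcal/mol at ωB97M-V/def2-TZVP. For the whole step the calculation gives a reaction energy of 29.3 kcal/mol in electronic energy between the minima at the two ends of the path at ωB97M-V/def2-TZVP//B3LYP-D3(BJ)/def2-SVP in the gas phase.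

The verdicts come item by item. On the height of the climb, the blind forecast of 64.0 kcal/mol for the barrier in electronic energy above the minimum at the reactant end of the path at ωB97M-V/def2-TZVP//B3LYP-D3(BJ)/def2-SVP in the gas phase came out 9.5 kcal/mol too high. On the place of the saddle point along the path, the blind forecast that the transition state would be late does not hold: the transition state is central. On the new bond, the blind forecast of 1.30 Å for C2-H6 at the transition state came out 0.08 Å too short, which counts as a hit. On the old bond, the forecast of 1.42 Å for C6-H6 came out 0.09 Å too long, which counts as a hit.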